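`Cc1cc[cH:3][c:10](-[c:9]2[c:5]([C:4]#N)ccc([C@H](OCc3ccc(C#N)cc3)c3cncn3C)[cH:8]2)[c:2]1[CH3:1]`

We begin at the bond C9-C10, which holds together two benzene rings:

`Cc1cc[cH:3][c:10](-[c:9]2[c:5]([C:4]#N)ccc([C@H](OCc3ccc(C#N)cc3)c3cncn3C)[cH:8]2)[c:2]1[CH3:1]`

What happens here is the passage of two linked aromatic rings through a common plane. We read the rest of the drawing as passengers: the ring with C9 carries a side chain with an ether oxygen, a cyano-bearing benzene ring and a five-membered ring with two nitrogens, and the ring with C10 carries a second methyl group beside the one on C2. Energies and structures are those of OrbMol v2, which is a neural network potential. Next to the axis, C8 bears a hydrogen, C5 bears a cyano group, C3 bears a hydrogen and C2 bears a methyl group. Going through the plane brings C5 past C3 and C8 past C2.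

The forecaster had only the drawing and the motion to go on. It took this passage as the one with the cyano group and the methyl group on opposite sides, the easier of the planar routes in that the substituents never meet, though both contacts strike at once. It charged the main cost to the methyl group, whose hydrogens, H1 among them, jam against H8, and gave a lesser charge to the slim, linear cyano group pressing C4 against H3. It then took some of that sum back, counting on conjugation across C9-C10, on ring angles splaying outward, on that bond stretching and on the rings bending out of true. It dismissed the benzylic ether on the far ring, meta to the bond, as mattering little beyond minor dispersion contact. For the start, it reasoned that the ortho substituents push the rings well past the twist of bare biphenyl, while conjugation and the slim cyano group hold them short of perpendicular.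

We turn now to what the calculation gives, walking the path from the first minimum outward. What happens to the twist along the path? The twist about C9-C10 is about 60° in the first minimum, 3° in the transition structure and about 60° in the second minimum. The guess of 65° for the twist at the start was about 5° too wide. Which way round do the rings sit at the top of the path? At the saddle point the dihedral angle C5-C9-C10-C2 comes to -176°. What gives way in the framework to let the rings pass? C9-C10 moves from 1.49 Å in the first minimum to 1.51 Å in the transition structure and to 1.49 Å in the second minimum, and the angle C9-C10-C2 is 121° in the first minimum, 126° at the transition state and 122° in the second minimum. Which atoms touch at the top? On the edge where C5 faces C3, the closest contact at the saddle point is C4···H3 at 2.04 Å. Where C8 passes C2, the nearest approach is H8···H1 at 1.85 Å.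

Now we write the energies on the board. The measure is gas-phase electronic energy, from the starting form, where nothing else is named. Over the top we count a barrier of 15.6 kcal/mol in electronic energy, alongside a barrier of 17.6 kcal/mol in free energy at 298 K, low modes after Grimme. The path was traced from a single starting conformer. We set the forecast beside that figure. On the barrier in electronic energy the forecaster offered 8.5 kcal/mol, which is 7.1 kcal/mol too low. The potential imitates ωB97M-V/def2-TZVPD. What of the far end of the path? The end lies at 0.3 kcal/mol in electronic energy against the start, which counts as level, and in free energy at 298 K, end minus start is 0.0 kcal/mol. Only this passage was computed, not the one that brings C5 past C2.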